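Given the step `C[CH2:2][CH:6](C(O)(O)[C:3](O)=[O:5])[OH:4]>>C[CH2:2][C:3](O)(C(O)(O)[CH:6]=[O:4])[OH:5]`, which bonds change between which atoms, and how far is its barrier corrected? As drawn, C6 carries one hydrogen, the hydroxyl group made of O4 and H4, and an ethyl group attached through its methylene carbon C2; the neighbouring carbon carries two hydroxyl groups and links C6 to C3, the carbon of a carboxylic acid group, with O5 as its double-bonded oxygen beside a hydroxyl group. The bonds that change in this step: a carbon-carbon bond forms, a hydrogen-oxygen bond forms, a carbon-carbon bond breaks, a hydrogen-oxygen bond breaks, a carbon-oxygen single bond becomes a double bond and a carbon-oxygen double bond becomes a single bond; the members of its class, steps that start from one molecule, drawn from two public data sets and recomputed here, share this pattern. The class takes in which changing bonds share an atom and leaves out all else in a structure; in size the members go up to 10 non-hydrogen atoms. The reactant is a neutral molecule with no formal charge on any atom, and the product is an isomer of it. C2-C6 breaks and C3-C2 forms, which places the ethyl group on the acid carbon. O4-H4 breaks and O5-H4 forms, so H4 ends on the oxygen that was double-bonded to C3. C6-O4 rises to a double bond and C3-O5 drops to a single bond. At the saddle point the reacting atoms C2, C3, O5, H4, O4 and C6 form a ring of six atoms, in which, in ring order, C2 stands between the two carbons and H4 between the two oxygens. The product is an aldehyde: C6 now bears one hydrogen and the double-bonded O4, and C3 bears the ethyl group and two hydroxyl groups, one of them made of O5 and H4, so that two neighbouring carbons each hold a pair of hydroxyl groups. In this class one molecule passes through the saddle point; its barriers here are measured from the minimum at the reactant end of the path, at B3LYP-D3(BJ)/def2-SVP, gas phase, on that level's own geometries and harmonic frequencies. A barrier with zero-point energy is the electronic barrier plus the change in the energy that vibrations retain at absolute zero. In electronic energy the barrier is 74.9 kcal/mol, with zero-point energy 70.1 kcal/mol: this step's correction comes to -4.8 kcal/mol. In the 162 steps counted for this class the median correction is -3.3 kcal/mol, four in five from -4.6 kcal/mol to -2.2 kcal/mol; this step's correction lies under that range. For a further step of the class: its electronic barrier less 3.3 kcal/mol, margin 1.3 kcal/mol: enough in at least four of five counted steps. Here: 74.9 kcal/mol less 3.3 kcal/mol leaves 71.6 kcal/mol, against 70.1 kcal/mol computed: 1.5 kcal/mol apart, outside the margin.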